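Let us start at the board with what the drawing gives us: `C/[N+:7]([CH2-:4])=[CH:9]\C.C/[CH:1]=[CH:6]\OC(F)(F)F>>C[N:7]1[CH2:4][C@@H:1](C)[C@@H:6](OC(F)(F)F)[C@H:9]1C`. The dipole `[CH2-:4]/[N+:7](C)=[CH:9]/C` has N7 in the middle, with a methylene end at C4 and a methyl group directly on C9. Its partner `C/[CH:1]=[CH:6]\OC(F)(F)F` has a methyl group on C1 and a trifluoromethoxy group on C6. Two bonds form, C9-C6 and C4-C1, and C6-C1 and N7-C9 each drop to a single bond. The product is a five-membered ring that holds N7.

Now we make one change. We take the methyl group off C9 and put an acetyl group there. The dipole becomes `[CH2-]/[N+](C)=C/C(C)=O`. The changed group sits on an atom that gains a bond, and the alkene partner stays as it was.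

From the structures alone, what should that swap do? The forecaster reasoned that the methyl dipole would hold its charge on its three atoms and would have a high occupied orbital. It thought such a dipole would pay little to distort. In the acetyl dipole the charge was expected to spread into the carbonyl group. That should lower both frontier orbitals of the dipole and improve its match with the enol ether. The forecaster judged that gain to be outweighed by the conjugation lost on bending at C9. The forecaster concluded that the methyl member would have the lower barrier and guessed a size for the gap.

Unless the sentence names something else, read every energy as electronic energy at ωB97M-V/def2-TZVP on geometries from B3LYP-D3(BJ)/def2-SVP in the gas phase and every barrier as measured from the separated molecules. The members are compared by their endo transition states, and the exo ones are left out. The blind forecast that the methyl member would have the lower barrier holds: the barrier in electronic energy above the separated molecules at ωB97M-V/def2-TZVP//B3LYP-D3(BJ)/def2-SVP in the gas phase for the methyl member, -2.9 kcal/mol, is lower than that for the acetyl member, 6.6 kcal/mol. As to the size of the gap, the blind forecast of 3.0 kcal/mol for the gap by which the methyl member would lie below the other, both barriers taken in electronic energy above the separated molecules at ωB97M-V/def2-TZVP//B3LYP-D3(BJ)/def2-SVP in the gas phase, came out 6.5 kcal/mol too small. In the calculation, the barrier in electronic energy above the separated molecules at ωB97M-V/def2-TZVP//B3LYP-D3(BJ)/def2-SVP in the gas phase of the methyl member lies 9.5 kcal/mol below that of the acetyl member.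

Now we go to the two transition states and take the bonds one at a time. The acetyl group stands on C9. The next bond to ask about is C9-C6. C9-C6 at the transition state of the methyl member, 2.53 Å, is longer than that bond at the transition state of the acetyl member, 2.42 Å. Then the other end of the dipole, where C4 meets C1: C4-C1 at the transition state of the acetyl member, 2.26 Å, is shorter than that bond at the transition state of the methyl member, 2.49 Å. We can also lay the two distances of each member against each other. C9-C6 at the transition state of the methyl member, 2.53 Å, is longer than C4-C1, 2.49 Å, and C9-C6 at the transition state of the acetyl member, 2.42 Å, is longer than C4-C1, 2.26 Å.

To go from distances to bonding we need bond orders, and the bond orders are of Wiberg's kind, in the IAO basis, at B3LYP-D3(BJ)/def2-SVP. C4-C1 and C9-C6 are about equally far along at the transition state of the methyl member. Across the pair, the mean share of their change in bond order that the two forming bonds have made at the transition state of the acetyl member, 31%, is larger than that at the transition state of the methyl member, 19%, and the transition state is early in both members. How evenly do the two bonds change? The synchronicity at the transition state of the acetyl member, 0.87, is smaller than that at the transition state of the methyl member, 0.94. For the end of the step, the reaction energy in electronic energy between the separate, relaxed molecules of the two sides at ωB97M-V/def2-TZVP//B3LYP-D3(BJ)/def2-SVP in the gas phase for the methyl member, -77.9 kcal/mol, is lower than that for the acetyl member, -59.9 kcal/mol.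

Does the C4-C1 distance at the transition state go along with the barrier here?

In this pair the lower barrier in electronic energy above the separated molecules at ωB97M-V/def2-TZVP//B3LYP-D3(BJ)/def2-SVP in the gas phase goes with the longer C4-C1 distance at the transition state.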